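On seeing the structures, the mind goes straight to boron: `FC(F)(F)O/[CH:6]=[CH:7]/[CH2:1][B:9](F)F>>FC(F)(F)O[C@H:6]([B:9](F)F)[CH:7]=[CH2:1]`. As drawn, from left to right, this step is a 1,3-borotropic shift of an allylboron compound. On the left, B9 is bonded to the methylene end C1, while C6 bears the trifluoromethoxy group and is joined to C7 by a double bond. On the right, B9 is bonded to C6, the trifluoromethoxy group stays on C6, and C1 is the terminal carbon of a new double bond to C7. The three carbons C1, C7 and C6 form an unbroken chain on both sides, and B9 carries two fluorines on both sides. So the B9-C1 bond breaks, the B9-C6 bond forms, C7-C6 drops to a single bond and C1-C7 rises to a double bond.

The forecaster pictured boron bridging C1 and C6 at the transition state. It reasoned that the empty orbital on boron would interact with the allyl system. Two long partial bonds would then tie boron to the end carbons, with C7 in the middle. The forecaster argued that lone pairs on the two fluorines would feed that empty orbital. This donation should make boron a weaker electrophile and should weaken the bridging contact. The forecaster inferred that the barrier would be raised by this deactivation. The forecaster judged that the trifluoromethoxy group would be a poor donor and would offer only slight help at C6. It thought the two ends of the allyl unit electronically similar. It concluded that the transition state would be central. Both partial bonds were expected to be of comparable length, with the bond forming to the oxygen-bearing carbon perhaps the slightly longer one.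

How high is the climb? The level is ωB97M-V/def2-TZVP//B3LYP-D3(BJ)/def2-SVP in the gas phase and the energies are given in free energy (low modes after Grimme, 1 atm), unless something else is named; a barrier is counted from the minimum at the reactant end of the path. The path runs in one stage, and its saddle point has a single imaginary frequency of 538i cm-1. The calculation gives a 36.9 kcal/mol barrier in free energy (low modes after Grimme, 1 atm) above the minimum at the reactant end of the path at ωB97M-V/def2-TZVP//B3LYP-D3(BJ)/def2-SVP in the gas phase. The blind forecast of 21.0 kcal/mol for the barrier in free energy (low modes after Grimme, 1 atm) above the minimum at the reactant end of the path at ωB97M-V/def2-TZVP//B3LYP-D3(BJ)/def2-SVP in the gas phase came out 15.9 kcal/mol too low. The far end of the path comes next, with a reaction energy of 6.0 kcal/mol in free energy (low modes after Grimme, 1 atm) between the minima at the two ends of the path at ωB97M-V/def2-TZVP//B3LYP-D3(BJ)/def2-SVP in the gas phase.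

What do the two boron-carbon distances look like? The bond that breaks starts from B9-C1 at 1.57 Å at the reactant end of the path, and the saddle point has B9-C1 at 1.86 Å at the transition state. The forecast of 2.10 Å for B9-C1 came out 0.24 Å too long. On the forming side, the optimised structure has B9-C6 at 1.82 Å, on the way to B9-C6 at 1.59 Å at the product end of the path. The blind forecast of 2.20 Å for B9-C6 at the transition state came out 0.38 Å too long. Set side by side, B9-C6 at the transition state, 1.82 Å, is shorter than B9-C1, 1.86 Å.

Distances alone leave open how much bonding remains at the saddle point. By bond order is meant the Wiberg bond order in the IAO basis, by charge the IAO charge, at B3LYP-D3(BJ)/def2-SVP. The two bonds to boron have a B9-C6 bond order of 0.53 at the transition state and a B9-C1 bond order of 0.51. Within the carbon chain stand a C1-C7 bond order of 1.31 and a C7-C6 bond order of 1.23.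

And the charges on the reacting atoms? The reactant end of the path has B9 with a charge of 0.74 e at the reactant end of the path, and the saddle point has B9 with a charge of 0.66 e at the transition state. The carbon that loses boron starts as C1 with a charge of -0.44 e at the reactant end of the path and appears at the saddle point as C1 with a charge of -0.36 e at the transition state. The carbon that receives boron starts as C6 with a charge of 0.03 e at the reactant end of the path and appears at the saddle point as C6 with a charge of -0.05 e at the transition state.

The motion across the saddle point involves both bonds to boron: B9-C6 makes up 45% of the stretching of the two forming and breaking bonds in the imaginary mode, and B9-C1 makes up 55% of the stretching of the two forming and breaking bonds in the imaginary mode. How far has each bond come? B9-C6 has covered 58% of the way to its product bond order at the transition state, and B9-C1 has covered 49% of the way to its product bond order. The two forming and breaking bonds have made 53% of their change in bond order on average, with a synchronicity of 0.92 at the transition state. The blind forecast that the transition state would be central holds: this is a central transition state.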